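Student: If a paper quotes a barrier for opening this ring, how much does that number depend on the level at which it was evaluated?

Tutor: Let us start with the molecule itself, `C[C:7]1=[N:8][NH:2][CH:6](C)[CH:5]1C`. It is a five-membered ring of three carbons and two nitrogens. C7 carries a methyl group and is drawn with a double bond to N8. N8 is joined to N2, which bears a hydrogen. N2 is joined to C6, a carbon with one hydrogen and one methyl group, and C6 is joined to C5, which again carries one hydrogen and one methyl group and closes the ring back to C7. Every ring carbon has a methyl group on it.

Now look at the product, `C[C:7](/[N:8]=[NH+:2]\[CH-:6]C)=[CH:5]/C`. It is an open chain, and the bond that is gone is the one between the two saturated carbons: C6-C5 breaks. The other drawn bonds rearrange around that cut. C5-C7 rises to a double bond, and C7-N8 drops to a single bond. The nitrogen-nitrogen link is drawn double in the chain, N2 bears a formal positive charge and C6 a formal negative one. At the saddle point the reacting atoms form a ring of five atoms, namely C7, N8, N2, C6 and C5.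

The saddle point and the minima on both sides of it were optimised at B3LYP-D3(BJ)/def2-SVP, and every other level is a single point on those structures. Two questions are open. How high is the climb from the ring to the saddle point at the level of the optimisation? And what do the other levels make of the same climb?

A word on conventions: energies are given in electronic energy at B3LYP-D3(BJ)/def2-SVP in the gas phase, unless something else is named, and a barrier is counted from the minimum at the reactant end of the path. For the opening of the ring the calculation gives a barrier of 55.6 kcal/mol in electronic energy above the minimum at the reactant end of the path at B3LYP-D3(BJ)/def2-SVP in the gas phase. Going through the levels by name, the calculation then gives a barrier of 54.9 kcal/mol in electronic energy above the minimum at the reactant end of the path at B3LYP/def2-SVP//B3LYP-D3(BJ)/def2-SVP in the gas phase. Next in the row comes a barrier of 61.3 kcal/mol in electronic energy above the minimum at the reactant end of the path at M06-2X/def2-TZVP//B3LYP-D3(BJ)/def2-SVP in the gas phase. The remaining one yields a barrier of 63.6 kcal/mol in electronic energy above the minimum at the reactant end of the path at ωB97M-V/def2-TZVP//B3LYP-D3(BJ)/def2-SVP in the gas phase.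

The reaction energies deserve their own look. Between ring and open chain the calculation gives a reaction energy of 38.8 kcal/mol in electronic energy between the minima at the two ends of the path at B3LYP-D3(BJ)/def2-SVP in the gas phase. With the same order of levels it finds a reaction energy of 37.8 kcal/mol in electronic energy between the minima at the two ends of the path at B3LYP/def2-SVP//B3LYP-D3(BJ)/def2-SVP in the gas phase. Then comes a reaction energy of 42.6 kcal/mol in electronic energy between the minima at the two ends of the path at M06-2X/def2-TZVP//B3LYP-D3(BJ)/def2-SVP in the gas phase, and after it a reaction energy of 46.4 kcal/mol in electronic energy between the minima at the two ends of the path at ωB97M-V/def2-TZVP//B3LYP-D3(BJ)/def2-SVP in the gas phase.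

Now to your actual question, the shifts of the barrier. As for the dispersion term, at B3LYP-D3(BJ)/def2-SVP, in electronic energy, the D3(BJ) dispersion term moves the barrier, counted from the minimum at the reactant end of the path, by 0.7 kcal/mol, which counts as about the same. Turning to the next level, set against B3LYP-D3(BJ)/def2-SVP, M06-2X/def2-TZVP//B3LYP-D3(BJ)/def2-SVP raises the barrier, counted from the minimum at the reactant end of the path, by 5.7 kcal/mol, both in electronic energy in the gas phase. Finally, set against B3LYP-D3(BJ)/def2-SVP, ωB97M-V/def2-TZVP//B3LYP-D3(BJ)/def2-SVP raises the barrier, counted from the minimum at the reactant end of the path, by 7.9 kcal/mol, both in electronic energy in the gas phase.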